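`C[n:5]1[n:4][n:9][c:3](-c2ncco2)[n:6]1`

A methyl group on N5 and an oxazole ring on C3 are what the reacting atoms carry in `C[n:5]1[n:4][n:9][c:3](-c2ncco2)[n:6]1>>C[N-:5][N+:6]#[C:3]c1ncco1.[N:4]#[N:9]`. The step drawn here, read from left to right, is a loss of dinitrogen from a 2-substituted tetrazole to a nitrile imine. The reactant is a five-membered ring of four nitrogen atoms and one carbon atom. Its atoms run N5, N4, N9, C3, N6 and close back onto N5. The oxazole ring is joined to C3 through its carbon that stands between the ring nitrogen and the ring oxygen. N4, N9 and N6 each bear no substituent. Two bonds of the ring break, C3-N9 and N5-N4, and the ring is open on the product side. That side holds no bond between two atoms that are unbonded in the reactant. It holds two molecules. One is dinitrogen, made of N4 and N9, which are drawn joined by a triple bond. The other is the nitrile imine, an open chain of N5, N6 and C3 whose two ends carry the groups named above. Its C3-N6 bond is drawn as a triple bond, N6 bears a positive formal charge, and N5 bears a negative one. One set of geometries, optimised at B3LYP-D3(BJ)/def2-SVP, serves both levels; all energies are electronic energies in the gas phase; by reaction energy is meant the difference between the separate, relaxed molecules of the two sides. The reaction energy of this step is 20.9 kcal/mol at B3LYP/def2-SVP, 24.3 kcal/mol at B3LYP-D3(BJ)/def2-SVP: a shift of +3.4 kcal/mol. Over 274 counted steps of this class, the shift has its median at +3.6 kcal/mol; +2.9 kcal/mol to +4.3 kcal/mol holds eight of ten; this step, one of those counted, lies inside that span. With a further step of this class in hand, add 3.6 kcal/mol to the value at B3LYP/def2-SVP, and the result estimates its reaction energy at B3LYP-D3(BJ)/def2-SVP, allowing 0.7 kcal/mol (how far the span above reaches from its median); the margin is on the shift between the two levels alone, not on how accurate either level is. For this step the rule yields 20.9 kcal/mol plus 3.6 kcal/mol, that is 24.5 kcal/mol, against 24.3 kcal/mol at B3LYP-D3(BJ)/def2-SVP; the difference, 0.2 kcal/mol, is inside the margin.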